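On the board we have `O=C1CC[N+:8](=[CH2:7])[N-:5]1.C1C[C:6](=[O:1])C1>>O=C1CC[N:8]2[CH2:7][C:6]3(CCC3)[O:1][N:5]12`, and two bonds have to be made: C7-C6 and N5-O1. C7-N8 drops to a single bond, and C6-O1 drops to a single bond. Neither of these two atom pairs comes apart. On the left, C7 is the methylene end, joined to N8 with its formal plus charge, and N5 carries the formal minus charge next to the ring carbonyl group. In the partner, C6 is the carbonyl carbon and O1 its oxygen. The four-membered ring of that ketone stays intact in the product.

How high does the energy stand at the saddle point between these two ends? And how many different numbers can correctly be called the barrier of that one saddle point?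

The step drawn here, read from left to right, is a 1,3-dipolar cycloaddition of an azomethine imine to a carbonyl group. This way round is computed here as a rival to the other one; whether partners of these two kinds take it in an experiment is not said here.

We need a convention before we write anything down: energies are given in electronic energy at ωB97M-V/def2-TZVP//B3LYP-D3(BJ)/def2-SVP in the gas phase, unless something else is named, and a barrier is counted from the separated molecules. Our starting number is a 23.3 kcal/mol barrier in electronic energy above the separated molecules at ωB97M-V/def2-TZVP//B3LYP-D3(BJ)/def2-SVP in the gas phase.

Now we walk through the kinds of energy, beginning from that bare figure. With the zero-point term included, the board shows a 25.5 kcal/mol barrier in electronic energy with zero-point energy above the separated molecules at ωB97M-V/def2-TZVP//B3LYP-D3(BJ)/def2-SVP in the gas phase. Enthalpy comes next, with a 24.5 kcal/mol barrier in enthalpy above the separated molecules at ωB97M-V/def2-TZVP//B3LYP-D3(BJ)/def2-SVP in the gas phase. For free energy we write a 39.5 kcal/mol barrier in free energy (harmonic, 1 atm) above the separated molecules at ωB97M-V/def2-TZVP//B3LYP-D3(BJ)/def2-SVP in the gas phase. Treating the low modes differently, we have a 39.2 kcal/mol barrier in free energy (low modes after Grimme, 1 atm) above the separated molecules at ωB97M-V/def2-TZVP//B3LYP-D3(BJ)/def2-SVP in the gas phase.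

A standard state for dissolved molecules is the agreed reference concentration at which every species is counted, unit molarity, where a gas is counted at a reference pressure. That change of reference brings us to a 37.6 kcal/mol barrier in free energy (harmonic, 1 M) above the separated molecules at ωB97M-V/def2-TZVP//B3LYP-D3(BJ)/def2-SVP in the gas phase. With the low modes treated as before, the entry is a 37.3 kcal/mol barrier in free energy (low modes after Grimme, 1 M) above the separated molecules at ωB97M-V/def2-TZVP//B3LYP-D3(BJ)/def2-SVP in the gas phase.

We can also write this walk as shifts. For the zero-point term, going from electronic energy to electronic energy with zero-point energy at B3LYP-D3(BJ)/def2-SVP in the gas phase raises the barrier, counted from the separated molecules, by 2.2 kcal/mol. For enthalpy, going from electronic energy to enthalpy at B3LYP-D3(BJ)/def2-SVP in the gas phase raises the barrier, counted from the separated molecules, by 1.2 kcal/mol. For free energy, going from electronic energy to free energy (harmonic, 1 atm) at B3LYP-D3(BJ)/def2-SVP in the gas phase raises the barrier, counted from the separated molecules, by 16.2 kcal/mol. The same holds with other settings: going from electronic energy to free energy (low modes after Grimme, 1 atm) at B3LYP-D3(BJ)/def2-SVP in the gas phase raises the barrier, counted from the separated molecules, by 15.9 kcal/mol. Changing the reference as well, going from electronic energy to free energy (harmonic, 1 M) at B3LYP-D3(BJ)/def2-SVP in the gas phase raises the barrier, counted from the separated molecules, by 14.3 kcal/mol. The last entry of this column is this: going from electronic energy to free energy (low modes after Grimme, 1 M) at B3LYP-D3(BJ)/def2-SVP in the gas phase raises the barrier, counted from the separated molecules, by 14.0 kcal/mol.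

Next we keep the geometries and change the method. Side by side, the barrier in electronic energy above the separated molecules in the gas phase, always with the saddle point and the minima on both sides as optimised at B3LYP-D3(BJ)/def2-SVP, comes to 19.1 kcal/mol at B3LYP-D3(BJ)/def2-SVP, 25.2 kcal/mol at B3LYP/6-31G(d), 17.9 kcal/mol at B3LYP-D3(BJ)/6-31G(d), 22.4 kcal/mol at ωB97X-D/6-311+G(d,p) and 23.3 kcal/mol at ωB97M-V/def2-TZVP. Our first comparison is this one: set against B3LYP-D3(BJ)/def2-SVP, B3LYP/6-31G(d)//B3LYP-D3(BJ)/def2-SVP raises the barrier, counted from the separated molecules, by 6.1 kcal/mol, both in electronic energy in the gas phase. Then comes a second: set against B3LYP-D3(BJ)/def2-SVP, B3LYP-D3(BJ)/6-31G(d)//B3LYP-D3(BJ)/def2-SVP lowers the barrier, counted from the separated molecules, by 1.2 kcal/mol, both in electronic energy in the gas phase. The third completes the board: set against B3LYP-D3(BJ)/def2-SVP, ωB97X-D/6-311+G(d,p)//B3LYP-D3(BJ)/def2-SVP raises the barrier, counted from the separated molecules, by 3.3 kcal/mol, both in electronic energy in the gas phase.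

Where does the step lead? The path has a reaction energy of 27.6 kcal/mol in electronic energy between the minima at the two ends of the path at B3LYP-D3(BJ)/def2-SVP in the gas phase. It also has a reaction energy of 20.7 kcal/mol in electronic energy between the minima at the two ends of the path at ωB97M-V/def2-TZVP//B3LYP-D3(BJ)/def2-SVP in the gas phase.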